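`CC(C)O/C=[C:7]1\[CH2:1][C:5](=O)[O:2]1`

The step as drawn, with an isopropoxy group on the alkene carbon next to C7 and a carbonyl oxygen on C5, is `CC(C)O/C=[C:7]1\[CH2:1][C:5](=O)[O:2]1>>CC(C)OC=[C:7]=[CH2:1].O=[C:5]=[O:2]`. As drawn, from left to right, this step is a loss of carbon dioxide from a 4-alkylidene beta-lactone to an allene. The molecule on the left holds a four-membered ring of three carbons and one oxygen. C1 is a methylene carbon with two hydrogens, lying between C7 and C5, and O2 is the ring oxygen, lying between C5 and C7. Outside the ring, C7 has its double bond to a carbon that bears one hydrogen and the isopropoxy oxygen. Two molecules stand on the right: the allene `[CH2:1]=[C:7]=COC(C)C` and carbon dioxide `O=[C:5]=[O:2]`. C1-C5 breaks and O2-C7 breaks. No link appears between atoms that were unconnected on the left. C1-C7 rises to a double bond, and the allene then has two double bonds in a row, running from the methylene end C1 through C7 to the carbon with the isopropoxy group. C5-O2 rises to a double bond, and C5 ends up holding two doubly bound oxygens and nothing else.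

The comparison is of electronic energies in the gas phase; each reaction energy is taken between the separate, relaxed molecules of the two sides; both levels are run on one set of geometries, from B3LYP-D3(BJ)/def2-SVP. This step's reaction energy reads -1.9 kcal/mol at M06-2X/def2-TZVP and -0.2 kcal/mol at ωB97M-V/def2-TZVP; the shift is +1.7 kcal/mol. Over 62 counted steps of this class, the median shift is +1.5 kcal/mol and eight of ten fall between +1.3 kcal/mol and +2.1 kcal/mol; this step, one of those counted, lies inside that span. For a further step of this class, add 1.5 kcal/mol to the value at M06-2X/def2-TZVP, and the result estimates that step's reaction energy at ωB97M-V/def2-TZVP; 0.6 kcal/mol is the margin, as far as that span reaches from the median; the margin tells how well the one level can stand in for the other in this class, not how accurate either is. On this step: -1.9 kcal/mol plus 1.5 kcal/mol gives -0.4 kcal/mol, against -0.2 kcal/mol at ωB97M-V/def2-TZVP, a gap of 0.2 kcal/mol, inside the margin; if the 1.5 kcal/mol is left out, the gap comes to 1.7 kcal/mol.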